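The bonds to make and break can be read by their atom labels from the reaction as drawn: `CS[C:9](=[S:6])[O:4][C@H:7](C)[CH2:1]C(C)C>>CS[C:9]([SH:6])=[O:4].CC(C)/[CH:1]=[CH:7]\C`. The step drawn here, read from left to right, is a Chugaev elimination. H1-S6 is the new bond, and H1-C1 and C7-O4 are the two that break. The reactant is a xanthate ester: C9 carries a methylthio group, a double bond to S6 and a single bond to O4, and O4 links it to the alkyl chain at C7. C7 is a stereocentre that carries a methyl group and one hydrogen besides its bonds to O4 and C1. C1 carries an isopropyl group and two hydrogens, of which H1 is the one that moves. H1 passes from C1 to S6, and at the transition state the reacting atoms form a ring of six atoms. The product side has two molecules. One is a monoester of dithiocarbonic acid, in which O4-C9 rises to a double bond, C9-S6 drops to a single bond and S6 bears the former H1. The other is an alkene, in which C1-C7 rises to a double bond, with the isopropyl group on C1 and the methyl group on C7 cis to each other. The energies are electronic, in the gas phase; each reaction energy is taken between the separate, relaxed molecules of the two sides; the two levels differ in how the energy is computed, not in the structures: the geometries are those of B3LYP-D3(BJ)/def2-SVP. This step's reaction energy is 10.3 kcal/mol at B3LYP/def2-SVP and 17.4 kcal/mol at B3LYP-D3(BJ)/def2-SVP, a shift of +7.1 kcal/mol. Within the class, over 148 counted steps, the median shift is +7.6 kcal/mol, with eight of ten between +5.4 kcal/mol and +10.0 kcal/mol; this step, one of those counted, lies inside that span. For a further step in this class, add 7.6 kcal/mol to its reaction energy at B3LYP/def2-SVP to estimate the one at B3LYP-D3(BJ)/def2-SVP, with a margin of 2.4 kcal/mol (how far that span reaches from its median); that margin is on the change of level alone. This step by the rule: 10.3 kcal/mol plus 7.6 kcal/mol comes to 17.9 kcal/mol; the calculation at B3LYP-D3(BJ)/def2-SVP has 17.4 kcal/mol; the two values lie 0.5 kcal/mol apart, inside the margin.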